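`Cl[C:1]#[N+:8][O-:5].CN(Cc1ccccc1)[C:2]#[N:4]`

How do these two molecules join into one ring, and how high is the climb?

Start with the ring of five atoms in which the bonds change, C1, N8, O5, C2 and N4, and with the reaction as drawn: `Cl[C:1]#[N+:8][O-:5].CN(Cc1ccccc1)[C:2]#[N:4]>>CN(Cc1ccccc1)[c:2]1[o:5][n:8][c:1](Cl)[n:4]1`. As drawn, from left to right, this step is a 1,3-dipolar cycloaddition of a nitrile oxide to a cyano group. Partner A is `[O-:5][N+:8]#[C:1]Cl`, which bears C1, O5 and N8, and partner B is `CN([C:2]#[N:4])Cc1ccccc1`, which bears C2 and N4.

Now read the drawing atom by atom. In partner A, C1 is triple-bonded to N8, and N8 carries O5 with its negative charge. C1 also carries the chlorine. In partner B, C2 is triple-bonded to N4, and C2 also carries an amine nitrogen with a methyl and a benzyl group. The ends of the chain in partner A, C1 and O5, have to reach N4 and C2. Two bonds form, C1-N4 and O5-C2, and they close the ring. The bonds C1-N8, N8-O5 and N4-C2 all stay in it.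

That leaves four questions. Do the two new bonds close in one stage or in two? How far has each come at the saddle point? Which partner gives electrons? And how high is the barrier?

Take the course of the path. Along the path the bonds change in one stage. The optimised saddle point has C1-N4 at 2.06 Å and O5-C2 at 2.47 Å at the transition state. Compare the finished ring, with C1-N4 measuring 1.36 Å at the product end of the path and O5-C2 measuring 1.34 Å.

To say how far each bond has come, we need a measure. Bond orders are Wiberg bond orders in the IAO basis and charges are IAO charges, at B3LYP-D3(BJ)/def2-SVP. For the new bonds, the bond order of C1-N4 at the transition state, 0.28, is larger than that of O5-C2, 0.14. C1-N4 stands at 22% of its change in bond order at the transition state, and O5-C2 stands at 13% of its change in bond order. Along the path O5-C2 lags behind C1-N4. On average the two forming bonds stand at 17% of their change in bond order at the transition state; the saddle point is early. Among the bonds already drawn, the saddle point shows a bond order of 1.35 for N8-O5 at the transition state, a bond order of 2.09 for C1-N8 and a bond order of 2.48 for N4-C2.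

Next, the electrons. Partner B has given up 0.05 e of charge at the transition state, and partner A has taken up 0.05 e of charge at the transition state. Among the frontier orbitals, the gap from the HOMO of partner A to the LUMO of partner B at B3LYP-D3(BJ)/def2-SVP, 6.4 eV, is larger than the gap from the HOMO of partner B to the LUMO of partner A at B3LYP-D3(BJ)/def2-SVP, 6.1 eV.

Now the energy. What follows is free energy (low modes after Grimme, 1 M) at ωB97M-V/def2-TZVP on geometries from B3LYP-D3(BJ)/def2-SVP in the gas phase, with each barrier counted from the separated molecules, wherever nothing else is named. The calculation puts the climb to the saddle point at a barrier of 20.4 kcal/mol above the separated molecules, in free energy (low modes after Grimme, 1 M) at ωB97M-V/def2-TZVP//B3LYP-D3(BJ)/def2-SVP in the gas phase. The step ends, in the calculation, with a reaction energy of -62.9 kcal/mol between the separate, relaxed molecules of the two sides, in free energy (low modes after Grimme, 1 M) at ωB97M-V/def2-TZVP//B3LYP-D3(BJ)/def2-SVP in the gas phase.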